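A sceptic starts with what is drawn: `Clc1ccc(-c2cccc[n:1]2)cc1.[CH2:5]1[O:3][O:6]1>>Clc1ccc(-c2cccc[n+:1]2[O-:3])cc1.[CH2:5]=[O:6]`. N1 is the ring nitrogen of a pyridine. One ring carbon next to it carries a chlorophenyl group, with the chlorine para to the bond between the two rings, and the other ring carbon next to it carries hydrogen. The partner is a three-membered ring of C5, O3 and O6, and C5 is a methylene carbon with no further group. On the product side, N1 has a positive formal charge and O3 a negative one.

As drawn, from left to right, this step is an oxidation of a pyridine at nitrogen to its N-oxide by a dioxirane.

What has to change? The new bond N1-O3 forms, O3-O6 breaks, O3-C5 breaks, and O6-C5 rises to a double bond.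

Before trusting any energy, one must ask where the structures come from. The saddle point and the minima on both sides were optimised at B3LYP-D3(BJ)/def2-SVP, and every other level is a single point on those geometries. Unless something else is named, an energy here is an electronic energy at B3LYP-D3(BJ)/def2-SVP in the gas phase and a barrier is counted from the separated molecules.

How high is the saddle point, what is the reaction energy, and how much of each number depends on the level? At the geometry's own level, the calculation finds a 9.3 kcal/mol barrier above the separated molecules, in electronic energy at B3LYP-D3(BJ)/def2-SVP in the gas phase. The same level has a -32.1 kcal/mol reaction energy between the separate, relaxed molecules of the two sides, in electronic energy at B3LYP-D3(BJ)/def2-SVP in the gas phase.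

Start with the basis set: what stands at B3LYP-D3(BJ)/def2-TZVP? The single point carries a 10.0 kcal/mol barrier above the separated molecules, in electronic energy at B3LYP-D3(BJ)/def2-TZVP//B3LYP-D3(BJ)/def2-SVP in the gas phase. Beside it stands a -30.6 kcal/mol reaction energy between the separate, relaxed molecules of the two sides, in electronic energy at B3LYP-D3(BJ)/def2-TZVP//B3LYP-D3(BJ)/def2-SVP in the gas phase. From B3LYP-D3(BJ)/def2-SVP to B3LYP-D3(BJ)/def2-TZVP//B3LYP-D3(BJ)/def2-SVP the barrier, counted from the separated molecules, moves by 0.7 kcal/mol: the two values count as about the same; both barriers are in electronic energy in the gas phase.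

Next, what does B3LYP/def2-SVP give? The barrier is now a 14.1 kcal/mol barrier above the separated molecules, in electronic energy at B3LYP/def2-SVP//B3LYP-D3(BJ)/def2-SVP in the gas phase. Its companion is a -30.8 kcal/mol reaction energy between the separate, relaxed molecules of the two sides, in electronic energy at B3LYP/def2-SVP//B3LYP-D3(BJ)/def2-SVP in the gas phase. From B3LYP-D3(BJ)/def2-SVP to B3LYP/def2-SVP//B3LYP-D3(BJ)/def2-SVP the barrier, counted from the separated molecules, rises by 4.8 kcal/mol; both barriers are in electronic energy in the gas phase.

One level remains to be checked, B3LYP/6-31G(d). Its single point carries a 13.9 kcal/mol barrier above the separated molecules, in electronic energy at B3LYP/6-31G(d)//B3LYP-D3(BJ)/def2-SVP in the gas phase. Beside it stands a -26.9 kcal/mol reaction energy between the separate, relaxed molecules of the two sides, in electronic energy at B3LYP/6-31G(d)//B3LYP-D3(BJ)/def2-SVP in the gas phase. From B3LYP-D3(BJ)/def2-SVP to B3LYP/6-31G(d)//B3LYP-D3(BJ)/def2-SVP the barrier, counted from the separated molecules, rises by 4.6 kcal/mol; both barriers are in electronic energy in the gas phase.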